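The reaction as drawn is `CN1C(N)=N[C@](C)(c2cc(/C=C(\F)c3cnc(OC[C:8]#[CH:1])cn3)ccc2F)CS1(=O)=O.C1CCC([N:3]=[N+:9]=[N-:2])CC1>>CN1C(N)=N[C@](C)(c2cc(/C=C(\F)c3cnc(OC[c:8]4[cH:1][n:2][n:9][n:3]4C4CCCCC4)cn3)ccc2F)CS1(=O)=O`. In the substrate, C1 is the terminal alkyne carbon and bears hydrogen, while C8 carries the methylene group that ties the alkyne to the ether oxygen on a pyrazine ring. The far end of the substrate holds a fluoroalkene, a fluorobenzene ring and a six-membered ring with a sulfonyl group. In the cyclohexyl azide, N3 is bonded to the cyclohexane ring, N9 is the central nitrogen and N2 is the terminal one. C1-N2 and C8-N3 form, and the product holds a new five-membered ring.

The drawing shows a cycloaddition of an azide to a terminal alkyne that gives the 1,5-triazole.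

The forecaster was given the drawings, the bonds that change, the method and what was asked, but no number. The forecaster reasoned that the distant rings and the fluoroalkene would have little effect on the electronics. The forecaster argued that the ether oxygen would offer only a mild inductive activation of the alkyne. The forecaster assumed that an unactivated alkyne and an alkyl azide would need substantial distortion of both partners. The azide should bend strongly and the alkyne should bend away from linearity. The forecaster reasoned that this distortion would set the barrier. The forecaster thought that contacts holding the partners together would be partly lost at the saddle point and would add to the barrier. The forecaster judged that the closeness of the cyclohexyl and aryloxymethyl groups would add a little more. The forecaster concluded with a single figure for the barrier.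

For the forming bonds, the forecaster assumed that the bond to the substituted nitrogen would run ahead of the bond to the terminal nitrogen. The forecaster reasoned that hindrance between the two substituted centres would push C8-N3 longer and narrow the gap. The forecaster judged that the unhindered C1 could approach N2 easily. The forecaster expected a length for each bond, with C1-N2 the longer.

The neural network potential OrbMol v2 provided both geometries and energies. The potential mimics ωB97M-V with def2-TZVPD. Energies and geometries both include a correction from a small network taught on similar steps at the potential's target DFT level. The measure is gas-phase electronic energy, from the two partners' complex.

The calculation gives the step an activation barrier of 26.7 kcal/mol. The blind forecast of 23.0 kcal/mol for the barrier came out 3.7 kcal/mol too low. The step also carries a reaction energy of -67.9 kcal/mol from the first minimum to the last. The start is one located arrangement of the partners, in one conformer, which need not be the lowest.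

How far have the bonds changed at the transition state? GFN2-xTB gave both the charges and the Wiberg bond orders. The bonds that form show C1-N2 with a bond order of 0.30 at the saddle and C8-N3 with a bond order of 0.25. Within the alkyne, the optimised structure shows C1-C8 with a bond order of 2.58. On the azide side, the same structure has N3-N9 with a bond order of 1.49 and N9-N2 with a bond order of 2.07.

In the product, the new ring has C1-N2 measuring 1.35 Å at the product end and C8-N3 measuring 1.36 Å at the path's product end. The transition state has a C1-N2 length of 2.10 Å. The forecast of 2.20 Å for C1-N2 was 0.10 Å too long. The other new bond appears in the calculation as C8-N3 measuring 2.17 Å at the saddle. The guess of 2.13 Å for C8-N3 came out 0.04 Å too short. The guess that C8-N3 would run ahead, with C1-N2 the longer bond, did not hold.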